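In `C[C:9]#[N+:7][N-:4]/[C:10](C)=[C:8](/Cl)[CH3:6]>>C/[CH:9]=[N:7]/[N:4]=[C:10](/C)[C:8](Cl)=[CH2:6]`, a methyl group sits on C9, the carbon triple-bonded to N7, and H6 sits on C6, the methyl carbon attached to C8. C8 also bears chlorine and is double-bonded to C10, which carries a methyl group of its own and is joined to N4. N7 bears the formal positive charge and N4 the formal negative charge. The step drawn here, read from left to right, is a [1,6] shift of hydrogen from a methyl group, cis to the dipole on the far carbon of the vinyl group, to the nitrile carbon of an N-vinyl nitrile imine, giving an azine. This shift is one of two rival steps of this nitrile imine, and this calculation does not show it to beat the other, ring closure to a 4H-pyrazole. The C6-H6 bond breaks and the new bond H6-C9 forms. C6-C8 rises to a double bond, C10-N4 rises to a double bond, C8-C10 drops to a single bond, and N7-C9 drops from triple to double. The product is uncharged as drawn: C9 now bears the former H6 beside its methyl group, and C6 is a methylene end on the chlorine-bearing C8. The geometries come from B3LYP-D3(BJ)/def2-SVP; the barriers, electronic energies in the gas phase, count from the reactant at its lowest located minimum. At B3LYP/def2-SVP this step's barrier is 25.4 kcal/mol, at B3LYP-D3(BJ)/def2-SVP 23.7 kcal/mol: a move by -1.7 kcal/mol. Eight of ten of the 99 steps of its class computed alike show a move between -3.3 kcal/mol and -0.9 kcal/mol, with a median of -2.5 kcal/mol: this step lies inside that span. For a next step computed alike, put the B3LYP-D3(BJ)/def2-SVP barrier at the B3LYP/def2-SVP barrier plus the class's median, allowance 1.6 kcal/mol: of the steps counted, eight of ten or more bear that out. By themselves this step's two barriers differ by 1.7 kcal/mol; once the median is added the distance is 0.8 kcal/mol (the sum: 22.9 kcal/mol): within the allowance. None of the 99 steps counted is this step.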